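Which groups sit on the reacting atoms? Start from the reaction as drawn, `FC(F)(F)/[CH:3]=[CH:4]/[CH:5]=[CH2:6].O=C(C(F)(F)F)[CH:7]=[CH2:8]>>O=C(C(F)(F)F)[C@H:7]1[C@@H:3](C(F)(F)F)[CH:4]=[CH:5][CH2:6][CH2:8]1`. The trifluoromethyl group stands on C3 and the trifluoroacetyl group on C7. C6-C8 and C3-C7 form, and a ring of six carbons closes. C5-C4 rises to a double bond, while C6-C5, C4-C3 and C8-C7 drop to single bonds. The one change replaces the diene `[CH2:6]=[CH:5]/[CH:4]=[CH:3]/C(F)(F)F` by `[CH2:6]=[CH:5]/[CH:4]=[CH:3]/C`, with a methyl group on C3. The varied group therefore stands on an atom that gains a bond, and the dienophile stays the same.

What should this swap do to the barrier? The forecaster reasoned that a methyl group on C3 would raise the diene's donor ability right at the atom that pairs with C7, probably mistaking the site, since such a group raises it mainly at the far end, C6. The forecaster expected a trifluoromethyl group to do the opposite and leave the two partners poorly matched. The forecaster expected that group to meet more repulsion beside the ketone than a methyl group would. The forecaster concluded that the methyl member would have the lower barrier, and that the two penalties would open a gap between the members.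

The level is ωB97M-V/def2-TZVP//B3LYP-D3(BJ)/def2-SVP in the gas phase, the energies are given in electronic energy and a barrier is counted from the separated molecules, unless something else is named. As for the two barriers, the blind forecast that the methyl member would have the lower barrier holds: the barrier in electronic energy above the separated molecules at ωB97M-V/def2-TZVP//B3LYP-D3(BJ)/def2-SVP in the gas phase for the methyl member, 10.8 kcal/mol, is lower than that for the trifluoromethyl member, 14.4 kcal/mol. From one member to the other, the barrier in electronic energy above the separated molecules at ωB97M-V/def2-TZVP//B3LYP-D3(BJ)/def2-SVP in the gas phase of the trifluoromethyl member lies 3.6 kcal/mol above that of the methyl member. The blind forecast of 4.0 kcal/mol for the gap by which the methyl member would lie below the other, both barriers taken in electronic energy above the separated molecules at ωB97M-V/def2-TZVP//B3LYP-D3(BJ)/def2-SVP in the gas phase, came out 0.4 kcal/mol too large, which counts as a hit.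

A barrier alone leaves open what happens at each transition state, so the bonds have to be asked about one at a time. By bond order is meant the Wiberg bond order in the IAO basis, by charge the IAO charge, at B3LYP-D3(BJ)/def2-SVP. In each member the reacting atoms form a ring of six atoms, endo, with the ketone's carbonyl group s-cis to the reacting C8-C7 double bond. The bond to ask about now is C3-C7, which starts at the carbon bearing the varied group. At the transition state of the methyl member, C3-C7 is less advanced than C6-C8, and at the transition state of the trifluoromethyl member, C6-C8 is further along than C3-C7.

What charge sits at each end of that bond? The charge on C3 at the transition state of the methyl member, -0.08 e, is more positive than that at the transition state of the trifluoromethyl member, -0.18 e. For C7, the charge on C7 at the transition state of the trifluoromethyl member, -0.20 e, is more positive than that at the transition state of the methyl member, -0.23 e.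

How far has the step come at that point? The transition state is early in both members. And the other end of the diene, and the evenness of the bond changes? The two members are about the same in the mean share of their change in bond order that the two forming bonds have made, the charge on C6, the charge on C8 and the synchronicity, all at the transition state.

Where does the step end? The reaction energy in electronic energy between the separate, relaxed molecules of the two sides at ωB97M-V/def2-TZVP//B3LYP-D3(BJ)/def2-SVP in the gas phase for the methyl member, -43.4 kcal/mol, is higher than that for the trifluoromethyl member, -45.3 kcal/mol.

One question remains: what do the two barriers look like with the method used for the geometries? The barrier in electronic energy above the separated molecules at B3LYP-D3(BJ)/def2-SVP in the gas phase for the trifluoromethyl member, 5.9 kcal/mol, is higher than that for the methyl member, 2.7 kcal/mol.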